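What happens at each atom when this nitrone meets this thiocarbonyl compound?

Let us read the structures, beginning with what sits at the reacting atoms. On the left stand the nitrone `C1C[N+:7]([O-:6])=[CH:4]C1` and its partner `Fc1ccc([C:2](c2ccccc2)=[S:9])cc1`, and on the right stands the product `Fc1ccc([C@@:2]2(c3ccccc3)[O:6][N:7]3CCC[C@H:4]3[S:9]2)cc1`. The nitrone is a five-membered ring. In it, C4 carries one hydrogen and a ring methylene, and it is double-bonded to N7. N7 holds the formal positive charge and carries O6, which holds the formal negative charge; the remaining bond of N7 goes to another ring methylene. In the partner, C2 is double-bonded to S9 and carries two aryl rings: a plain phenyl ring and a phenyl ring with fluorine para to C2.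

The step drawn here, read from left to right, is a 1,3-dipolar cycloaddition of a nitrone to a thiocarbonyl group.

The other way round in which these two partners could join is not computed here, so this calculation says nothing on which way round is preferred.

Now the atoms, one pair at a time. The product has two new bonds: C4-S9 joins the ring carbon of the nitrone to the sulfur, and O6-C2 joins the oxygen to the thiocarbonyl carbon. C4-N7 drops to a single bond, and S9-C2 drops to a single bond. The formal charges on N7 and O6 are gone, and the product is neutral as drawn. C2, O6, N7, C4 and S9 make up a new five-membered ring, which shares C4 and N7 with the ring that came from the nitrone. In the product, C4 carries nitrogen, sulfur, a ring methylene and one hydrogen, and C2 carries oxygen, sulfur and both aryl rings. The drawing gives each of these two carbons a defined configuration.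

The energies are electronic, in the gas phase; both levels are run on one set of geometries, from B3LYP-D3(BJ)/def2-SVP; by reaction energy is meant the difference between the separate, relaxed molecules of the two sides.

This step's reaction energy is -19.6 kcal/mol at B3LYP-D3(BJ)/def2-SVP and -12.6 kcal/mol at B3LYP-D3(BJ)/def2-TZVP; that is a shift of +7.0 kcal/mol.

Over 40 counted steps of this class, the shift has its median at +5.3 kcal/mol; +4.3 kcal/mol to +7.0 kcal/mol holds eight of ten; this step, not one of those counted, lies at the upper end of that span.

With a further step of this class in hand, its reaction energy at B3LYP-D3(BJ)/def2-SVP plus 5.3 kcal/mol stands for the one at B3LYP-D3(BJ)/def2-TZVP, usually to within 1.7 kcal/mol, that span's farthest reach from its median; that margin is on the change of level alone.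

This step by the rule: -19.6 kcal/mol plus 5.3 kcal/mol comes to -14.3 kcal/mol; the value computed at B3LYP-D3(BJ)/def2-TZVP is -12.6 kcal/mol, a gap of 1.7 kcal/mol, inside the margin.

How often such an estimate holds was counted on some computed cases of the class; for further cases it may hold less often.

For steps much like this one the more reliable ωB97M-V/def2-TZVP puts the reaction energy about 11 kcal/mol lower than B3LYP-D3(BJ)/def2-TZVP does, which would make it about -24 kcal/mol for this step.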